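The forecaster's first thought on seeing the structures would go to the silicon atom and the two neighbours it has to choose between. The step runs `COC(=O)c1ccc([C:5](=[O:2])[SiH:8](C)C)cc1>>COC(=O)c1ccc([C:5][O:2][SiH:8](C)C)cc1`.

As drawn, from left to right, this step is a 1,2-shift of silicon from carbon to oxygen in an acylsilane.

What do the structures themselves say? On the left, C5 carries the ring, a double bond to O2 and a single bond to Si8. The ring also bears the ester group, para to C5. Si8 carries two methyl groups and one hydrogen. On the right, C5 has just two neighbours, the ring and O2, and Si8 is bonded to O2. Si8-C5 breaks, Si8-O2 forms, and C5-O2 drops to a single bond. Nothing else in the molecule changes its bonds as drawn.

How high should the climb be? The forecaster reasoned that silicon's strong preference for oxygen over carbon would make the exchange less costly than a purely carbon migration. It expected that saving to be set against the cost of generating a carbene centre at C5. The forecaster thought the ring would donate into the empty orbital of that carbene. It also expected part of this help to be felt at the transition state. The para ester group should pull density out of the ring and slightly weaken the donation, the forecaster argued, and so nudge the barrier upward. The forecaster concluded with one figure for the barrier from this balance.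

What should the transition state look like? The forecaster reasoned that the carbene product would lie above the reactant, so the transition state should resemble the product. It concluded that the transition state would be late. Si8-C5 should be stretched well beyond its normal length. Si8-O2 should be largely formed by then, though short of its final length.

Now the calculation, and energies first. Unless something else is named, an energy here is an electronic energy at ωB97M-V/def2-TZVP on geometries from B3LYP-D3(BJ)/def2-SVP in the gas phase, and a barrier is counted from the reactant at its lowest located minimum.

The two ends of the step come first, with a 24.3 kcal/mol reaction energy in electronic energy between the separate, relaxed molecules of the two sides at ωB97M-V/def2-TZVP//B3LYP-D3(BJ)/def2-SVP in the gas phase. The climb between them is a barrier in electronic energy above the reactant at its lowest located minimum at ωB97M-V/def2-TZVP//B3LYP-D3(BJ)/def2-SVP in the gas phase that comes to 29.6 kcal/mol. The blind forecast of 28.0 kcal/mol for the barrier in electronic energy above the reactant at its lowest located minimum at ωB97M-V/def2-TZVP//B3LYP-D3(BJ)/def2-SVP in the gas phase was 1.6 kcal/mol too low, which counts as a hit.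

The saddle point at the top of this climb is a true one, with a single imaginary frequency of 153i cm-1.

What are the two bonds doing there? For the forming bond the optimised structures have Si8-O2 at 1.74 Å at the product end of the path and Si8-O2 at 1.85 Å at the transition state. The forecast of 1.90 Å for Si8-O2 was 0.05 Å too long, which counts as a hit.

The breaking bond starts with Si8-C5 at 1.95 Å at the reactant end of the path and stands with Si8-C5 at 2.05 Å at the transition state. The forecast of 2.30 Å for Si8-C5 was 0.25 Å too long.

Which atoms carry the motion across the saddle point? Of the stretching of the two forming and breaking bonds in the imaginary mode, Si8-C5 makes up 58%.

Does charge move while the silyl group crosses? Bond orders are Wiberg bond orders in the IAO basis and charges are IAO charges, at B3LYP-D3(BJ)/def2-SVP. On the migrating silicon the calculation has 0.88 e on Si8 at the reactant end of the path and 1.10 e on Si8 at the transition state. The carbon that it leaves has 0.12 e on C5 at the reactant end of the path and 0.02 e on C5 at the transition state. The oxygen that receives it has -0.40 e on O2 at the reactant end of the path and -0.47 e on O2 at the transition state.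

How far has the bonding changed at the saddle point? The computed structure has an Si8-O2 bond order of 0.42, an Si8-C5 bond order of 0.49 and a C5-O2 bond order of 1.54. Measured against the two ends of the path, Si8-O2 has made 60% of its change in bond order, and Si8-C5 has made 45% of its change in bond order. At the transition state, Si8-C5 is less advanced than Si8-O2. The two forming and breaking bonds have made 53% of their change in bond order on average at the transition state.

On the overall position of the saddle point, the blind forecast that the transition state would be late does not hold: this is a central transition state.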